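A: We begin at the reactant end of the path, with every bond as the left side of this reaction draws it: `CN(C)[C:9](=O)[O:8]/[CH:7]=[CH:3]\[CH:5]=[N:2]\C>>CN(C)[C:9](=O)[N:2](C)/[CH:5]=[CH:3]\[CH:7]=[O:8]`.

B: Walk me through the left side, atom by atom.

A: C9 carries a carbonyl oxygen and a dimethylamino group, and its third link goes to O8. From O8 a chain runs through C7, C3 and C5 to N2, and each of those three carbons bears one hydrogen. The chain has a double bond between C7 and C3, a single bond between C3 and C5, and a double bond between C5 and N2. N2 bears a methyl group and has no bond to C9.

B: Now the right side.

A: There C9 sits on N2, and N2 keeps its methyl group. The chain runs from N2 through C5 and C3 to C7, with a double bond between C5 and C3, and O8 ends it as a carbonyl oxygen on C7.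

B: Then list what has to change.

A: N2-C9 forms and O8-C9 breaks. C5-C3 rises to a double bond, and C7-O8 rises to a double bond. N2-C5 drops to a single bond, and C3-C7 drops to a single bond.

A: The step drawn here, read from left to right, is a 1,5-shift of an acyl group from oxygen to nitrogen.

B: Then I want numbers, and the footing for them.

A: Agreed, and what follows is electronic energy at B3LYP-D3(BJ)/def2-SVP in the gas phase wherever nothing else is named, with each barrier counted from the minimum at the reactant end of the path. Also, by bond order is meant the Wiberg bond order in the IAO basis.

B: Look at C9 then. How far does it stand from N2 and from O8?

A: 4% into the stretch of the path in which the bonds change, the electronic energy at B3LYP-D3(BJ)/def2-SVP in the gas phase stands at 8.0 kcal/mol above the minimum at the reactant end of the path; N2-C9 is 2.30 Å long (bond order 0.09), O8-C9 is 1.41 Å long (0.89).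

B: Where on the path does the transition state lie?

A: The transition state comes at 44% of the stretch of the path in which the bonds change, and judged by how far the bond changes have come, the transition state is early.

B: How high is it?

A: The calculation finds a barrier in electronic energy above the minimum at the reactant end of the path at B3LYP-D3(BJ)/def2-SVP in the gas phase that comes to 14.7 kcal/mol. Beside it stands a barrier in electronic energy above the minimum at the reactant end of the path at ωB97M-V/def2-TZVP//B3LYP-D3(BJ)/def2-SVP in the gas phase that comes to 16.2 kcal/mol.

B: Do N2-C9 and O8-C9 change in one go or one after the other?

A: Along the path the bonds change in one stage. N2-C9 reaches half of its change at 46% of the stretch of the path in which the bonds change, and O8-C9 reaches half of its change at 60% of that stretch.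

B: Back to C9 and its distances to N2 and O8.

A: 50% into the stretch of the path in which the bonds change, the electronic energy at B3LYP-D3(BJ)/def2-SVP in the gas phase stands at 14.3 kcal/mol above the minimum at the reactant end of the path; N2-C9 is 1.79 Å long (bond order 0.51), O8-C9 is 1.60 Å long (0.60). The point at 50% of that stretch is not the path's end: its energy stands 22.2 kcal/mol above the minimum at the product end of the path. The step has a -7.9 kcal/mol reaction energy in electronic energy between the minima at the two ends of the path at B3LYP-D3(BJ)/def2-SVP in the gas phase.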